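The reaction `C[C@H]1[C@H](C=O)[C@:1]2(C)[N:8]=[N:4][C@H:2]1[N:7]=[N:5]2>>C[C@H]1[C@H](C=O)[C:1](C)=[N:8][N:4]=[CH:2]1.[N:7]#[N:5]` requires two bonds to break, C1-N5 and N7-C2, and four others to change their order: C1-N8 rises to a double bond, C2-N4 rises to a double bond, N4-N8 drops to a single bond, and N5-N7 becomes the triple bond of dinitrogen. The reactant is a bicycle with C1 and C2 as bridgeheads. C1 bears a methyl group and C2 a hydrogen atom, and three bridges of two atoms each span the pair. One bridge is N8 and N4, joined by a double bond, with N8 on C1 and N4 on C2. A second is N5 and N7, also joined by a double bond, with N5 on C1 and N7 on C2. The third consists of two saturated carbons: the one on C1 carries the aldehyde group, and the one on C2 carries a methyl group. Any two bridges close a six-membered ring, so the skeleton holds three such rings. The two nitrogen bridges span the same bridgeheads, and the reaction as drawn removes the one made of N5 and N7. That bridge departs as a neutral molecule of dinitrogen. The remaining atoms keep one six-membered ring: C1, N8, N4, C2 and the two saturated carbons. This ring holds two carbon-nitrogen double bonds, linked by the nitrogen-nitrogen single bond. C1 and C2 each have four neighbours in the reactant and three in the product. Counted in electron pairs, three pairs relocate around the six atoms C1, N5, N7, C2, N4 and N8: the pair of C1-N5 ends up in C1-N8, the pi pair of N4-N8 ends up in C2-N4, and the pair of N7-C2 ends up in N5-N7. The drawn structures carry formal charges on neither side of the arrow. Each number in a solvent rests on single points at the gas-phase geometries, in electronic energy at B3LYP-D3(BJ)/def2-SVP, and is set against the gas phase; the barrier is counted from the minimum at the reactant end of the path; up to 0.5 kcal/mol counts as about the same. The calculation gives this step a barrier of 9.5 kcal/mol in the gas phase. In kcal/mol, acetonitrile moves the barrier 0.0 in the conductor-like model and up 0.4 in SMD, toluene 0.0 and up 0.3: none by more than 0.5, so all four count as about the same as in the gas phase. Charges are IAO charges. The labelled atoms are the bridgeheads C1 and C2 and the nitrogens N4, N5, N7 and N8 as drawn; at them C1-N5 and N7-C2 break, while C1-N8, C2-N4, N5-N7 and N4-N8 change their bond order. Signs aside, the labelled atoms bear about as much charge at the transition state as at the reactant end of the path: within 0.10 e. In every 100 of the 8,461 steps computed alike whose labelled atoms bear about as much charge, signs aside, at the transition state, within 0.10 e, acetonitrile in the conductor-like model lowers the barrier in 54, raises it in 13 and leaves it about the same in 33: this step belongs to the 33 with about the same barrier; in SMD acetonitrile leaves this step's barrier about the same.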